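`O=[N+]([O-])[C:9]1=[C:1](C(F)(F)F)[C@H:8]2[CH2:10][CH2:11][C@@H:2]1[C:3](Cl)=[CH:5]2>>O=[N+]([O-])[c:9]1[cH:2][c:3](Cl)[cH:5][cH:8][c:1]1C(F)(F)F.[CH2:11]=[CH2:10]`

`C[C:3]1=[CH:5][C@H:8]2[CH2:10][CH2:11][C@@H:2]1[C:9]([N+](=O)[O-])=[C:1]2C(F)(F)F>>C[c:3]1[cH:2][c:9]([N+](=O)[O-])[c:1](C(F)(F)F)[cH:8][cH:5]1.[CH2:11]=[CH2:10]`

One class holds both reactions shown: taken from left to right as drawn, either one is a retro-Diels-Alder loss of an alkene from a bicyclooctadiene to an arene.

The chloro member and the methyl member share their skeleton and their bond changes. The left-hand side of each is a single bicyclic molecule with bridgeheads C2 and C8, joined by three two-carbon bridges: C9 and C1, C3 and C5, C10 and C11. The nitro group sits on C9 and the trifluoromethyl group on C1. The right-hand side of each holds two molecules: a substituted benzene ring, built from C2, C3, C5, C8, C1 and C9, and ethene, built from C10 and C11.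

Two bonds break, C8-C10 and C2-C11. Between atoms that are unbonded on the left, the right-hand side has no new bond. C11-C10 rises to a double bond. C8-C5, C8-C1, C3-C2 and C2-C9, single on the left, gain double-bond character, and C5-C3 and C9-C1, double on the left, become bonds of the arene ring.

One group differs: the chloro member has a chlorine atom on C3, where the methyl member has a methyl group. On the left, C3 is an end of C5-C3 and of C3-C2, which places the group on an atom whose ring bonds change. It is also next to C2, an end of the broken C2-C11, and two bonds from C8, an end of the broken C8-C10. On the right, the group is on C3 of the arene, flanked by C2 and C5, two bonds from C8 and opposite C1 in the ring.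

Right-hand side less left-hand side, taken between the separate, relaxed molecules of the two sides: that is either member's reaction energy; only the medium changes; the reaction energies stay electronic and at B3LYP-D3(BJ)/def2-SVP; the same structures, those optimised in the gas phase, are used in both media; a difference of 1.0 kcal/mol or less is too close to call; above that, the lower reaction energy is the more negative or less positive one.

In the gas phase the chloro member shows a reaction energy of 3.3 kcal/mol, the methyl member one of 2.9 kcal/mol; the two differ by 0.4 kcal/mol: too close to call.

For the reaction energy in a conductor-like polarizable continuum model of acetonitrile the calculation returns 3.0 kcal/mol for the chloro member and 1.8 kcal/mol for the methyl member: the methyl member is lower in reaction energy by 1.2 kcal/mol.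

On paper, the methyl member's reaction forwards and the chloro member's backwards add up to an exchange, whose energy is the methyl member's reaction energy less the chloro member's.

From the gas phase to the conductor-like model of acetonitrile, -0.3 kcal/mol is the shift of the chloro member's reaction energy and -1.1 kcal/mol that of the methyl member's; that takes the difference from -0.4 kcal/mol to -1.2 kcal/mol: a change of 0.8 kcal/mol.

From 79 reactions of this class 74 pairs were formed and counted: by size, reaction energies shift by 1.3 kcal/mol in the median and differences change by 0.3 kcal/mol; eight in ten differences change by no more than 0.7 kcal/mol; for the 34 pairs that can be ranked in the gas phase, the ranking in the conductor-like model of acetonitrile is the same in 30, reversed in none and too close to call in 4; this pair was itself counted for the class.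

If a pair is a new one of this class, take the difference in the conductor-like model of acetonitrile to be its value in the gas phase: within 0.7 kcal/mol of that value eight times out of ten; the lower member stays the lower in 30 of 34 pairs that can be ranked; a difference changes by 0.3 kcal/mol in the median, a reaction energy on its own shifts by 1.3 kcal/mol: at least twice as much; the accuracy of the continuum model is not what these counts test.

Carried over unchanged, this pair's difference would be off by 0.8 kcal/mol, outside the 0.7 kcal/mol allowed; no ranking can be given in the gas phase; in the conductor-like model of acetonitrile the methyl member is the lower.

How often such an estimate holds was counted on some computed cases of the class; for further cases it may hold less often.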